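The bonds that have to be made and broken carry their atom labels in the reaction `Clc1ccccc1[C:1]1=[CH:2][CH:7]=[CH:9][CH2:6][S:4]1>>Clc1ccccc1[C:1](/[CH:2]=[CH:7]\[CH:9]=[CH2:6])=[S:4]`. As drawn, from left to right, this step is a six-electron ring opening of a 2H-thiopyran, in which the bond from sulfur to the saturated ring carbon breaks, to an open-chain thiocarbonyl compound with a cis middle double bond. The reactant is a six-membered ring of one sulfur atom and five carbon atoms. Within the ring, C1 is double-bonded to C2 and C7 is double-bonded to C9, and the single bond C2-C7 links these two pairs. C6 is a methylene carbon bonded to C9 and to S4, and S4 closes the ring through its single bond to C1. Besides its ring neighbours, C1 bears a phenyl ring with a chlorine atom on the carbon next to the point of attachment, while C2, C7 and C9 each bear one hydrogen. S4-C6 breaks, and no two atoms that are unbonded in the reactant become bonded in the product. S4-C1 rises to a double bond, as do C2-C7 and C6-C9, whereas C1-C2 and C7-C9 each drop to a single bond. The product is an open chain of the five carbons C1, C2, C7, C9 and C6, with C6 as a methylene end. S4 is now terminal, bonded to C1 alone. The geometries come from B3LYP-D3(BJ)/def2-SVP and stay the same at both levels; the comparison is of electronic energies in the gas phase; by reaction energy is meant the difference between the reactant and the product, each at its lowest located minimum. This step's reaction energy is 14.8 kcal/mol at B3LYP/def2-SVP and 14.6 kcal/mol at B3LYP-D3(BJ)/def2-SVP: the reaction energy shifts by -0.2 kcal/mol. For this class (290 counted steps), the same change of level shifts the reaction energy by +2.7 kcal/mol in the median, by +1.4 kcal/mol to +4.0 kcal/mol in eight of ten; this step is among those counted and lies under that span. As to a further step of the class, add 2.7 kcal/mol to its reaction energy at B3LYP/def2-SVP to estimate the one at B3LYP-D3(BJ)/def2-SVP, usually to within 1.3 kcal/mol (how far that span reaches from its median); the margin tells how well the one level can stand in for the other in this class, not how accurate either is. Applied to this step, the rule turns 14.8 kcal/mol into 17.5 kcal/mol (plus 2.7 kcal/mol); the value computed at B3LYP-D3(BJ)/def2-SVP is 14.6 kcal/mol, a gap of 2.9 kcal/mol, outside the margin.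

How often such an estimate holds was counted on some computed cases of the class; for further cases it may hold less often.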